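`O=[N+]([O-])c1ccc([C:4]#[CH:1])cc1.C1CO[BH:7]O1`

The bonds to make and break, C1-B7, C4-H7 and B7-H7, are read from `O=[N+]([O-])c1ccc([C:4]#[CH:1])cc1.C1CO[BH:7]O1>>O=[N+]([O-])c1ccc(/[CH:4]=[CH:1]/[B:7]2OCCO2)cc1`.

The step drawn here, read from left to right, is a hydroboration of an alkyne by a free monomeric borane, boron and hydrogen adding to one side over four centres.

What is the alkyne? It is `[CH:1]#[C:4]c1ccc([N+](=O)[O-])cc1`, a terminal alkyne. C1 is the end carbon of the triple bond and bears one hydrogen. C4 is the inner carbon and bears a six-membered benzene ring. That ring carries a nitro group on the carbon para to C4, drawn with a formal plus charge on nitrogen and a formal minus charge on one of its oxygen atoms.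

What is the borane? It is `[BH:7]1OCCO1`, a neutral five-membered ring of B7, two oxygen atoms and two methylene carbons. B7 has three neighbours: the two ring oxygen atoms and H7.

Which atom goes to which? Boron goes to the end carbon: C1-B7 forms. H7 goes to the inner carbon, the one that bears the benzene ring: C4-H7 forms. H7 leaves boron in the same step: B7-H7 breaks.

What is new in the product, `O=[N+]([O-])c1ccc(/[CH:4]=[CH:1]/[B:7]2OCCO2)cc1`? C1-C4, a triple bond in the alkyne, is a double bond here. C1 now bears boron and one hydrogen, and C4 bears the former H7 and the benzene ring. The double bond is drawn with the boron ring and the benzene ring on opposite sides.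

In this class two molecules meet at the saddle point; its barriers here are measured from the separated molecules, at B3LYP-D3(BJ)/def2-SVP, on that level's own geometries and harmonic frequencies, each gas ideal at 1 atm, 298.15 K.

To the electronic barrier are added the changes in zero-point energy and thermal enthalpy and the entropy term, which is minus the temperature times the change in entropy.

This step's barrier is 33.7 kcal/mol in electronic energy and 45.1 kcal/mol in free energy: a correction of +11.4 kcal/mol.

+12.0 kcal/mol is the entropy term by itself: where two molecules moved and turned freely, one unit does so at the saddle point, and the rest has become vibration.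

Counted over 126 of the class's steps, the correction has a median of +12.8 kcal/mol; the middle four fifths reach from +11.2 kcal/mol to +14.2 kcal/mol; the step told here lies inside that range.

The electronic barrier of a further step, raised by 12.8 kcal/mol, estimates the barrier in free energy; the margin, 1.6 kcal/mol, was enough for at least four in five counted steps.

Here: 46.5 kcal/mol by the sum, 45.1 kcal/mol by the calculation: 1.4 kcal/mol apart, inside the margin.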